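What sits on and beside the reacting atoms? The reaction as drawn is `c1ccc(O[C:9]([CH:6]=[C:3]=[O:1])=[O:10])cc1.C[C:7]#[C:4]C>>C[c:7]1[o:10][c:9](Oc2ccccc2)[cH:6][c:3](=[O:1])[c:4]1C`. In the ketene `[O:1]=[C:3]=[CH:6][C:9](=[O:10])Oc1ccccc1`, C3 carries two double bonds, one to O1 and one to C6. C6 bears a hydrogen and links C3 to C9. C9 is the carbon of a phenyl ester group: it holds O10 by a double bond and a phenoxy oxygen by a single bond. In the alkyne `C[C:7]#[C:4]C`, C4 and C7 are joined by a triple bond, and each bears one methyl group. The two alkyne carbons carry the same group, so the two ends of the triple bond are alike as drawn.

Which of these atoms become joined? O10, C9, C6 and C3 form a chain of four atoms with O10 and C3 at its ends. The alkyne bridges those ends: O10-C7 forms and C3-C4 forms. Two bonds form and none breaks. The product `Cc1oc(Oc2ccccc2)cc(=O)c1C` is a six-membered ring of five carbons and one oxygen.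

What happens to the bonds inside the new ring? C9-C6 rises to a double bond. O10-C9 drops to a single bond, and so does C6-C3. C7-C4 drops to a double bond.

Where do the groups end up? C9 now carries two oxygens by single bonds, O10 in the ring and the phenoxy oxygen. C6 keeps its hydrogen, and no hydrogen moves. O1 stands on C3, and the methyl groups stand on C4 and C7, next to each other on the ring.

How high is the barrier of this step?

Energies are electronic, at B3LYP-D3(BJ)/def2-SVP; the barrier is counted from the complex of the two partners; each number in a solvent rests on single points at the gas-phase geometries and is set against the gas phase; 0.5 kcal/mol or less counts as about the same. The calculation gives a barrier of 22.2 kcal/mol in the gas phase.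

The conductor-like model lowers the barrier by 1.6 kcal/mol in acetonitrile and lowers it by 0.8 kcal/mol in toluene. SMD lowers the barrier by 1.7 kcal/mol in acetonitrile and lowers it by 1.2 kcal/mol in toluene. Which of the two continuum models is used, the conductor-like one or SMD, moves the barrier by no more than 0.5 kcal/mol for either solvent.

The charges are IAO charges. The labelled atoms are O1 and C3 of the ketene end, C6 between C3 and C9, C9 and O10 of the ester group, and C4 and C7 of the alkyne; at them O10-C7 and C3-C4 form, C9-C6 rises to a double bond, O10-C9 and C6-C3 drop to single bonds, and C7-C4 drops to a double bond. At the transition state the labelled atoms bear 0.12 e more charge, signs aside, than at the reactant end of the path. In every 100 steps computed alike whose labelled atoms bear over 0.10 e more charge, signs aside, at the transition state, acetonitrile in the conductor-like model lowers the barrier in 62, raises it in 17 and leaves it about the same in 21: this step belongs to the 62 with the lower barrier; in SMD acetonitrile lowers this step's barrier.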